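`NC(O)[N:8]=[C:5]=O.[CH4:1]`

What separates the barrier of this step between two kinds of calculation, and what should I allow for on a next step of its kind?

Begin with the groups in the drawing: N8 stands between C5 and a carbon that bears an amino group, a hydroxy group and a hydrogen, and C5 bears a doubly bonded oxygen beside its double bond to N8, in `NC(O)[N:8]=[C:5]=O.[CH4:1]>>NC(O)[NH:8][C:5](=O)[CH3:1]`. The steps classed with this one are steps that start from two molecules, taken from a public data set and computed anew; they share one pattern of bonds with it: a carbon-carbon bond forms, a hydrogen-nitrogen bond forms, a carbon-hydrogen bond breaks and a carbon-nitrogen double bond becomes a single bond. For the class it counts which bonds change and which of them share an atom, nothing else in the molecules; no member has more than 10 non-hydrogen atoms.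

The molecule with N8 is an isocyanate, with C5 as the central carbon of its isocyanate group. Its partner is methane, whose carbon C1 bears four hydrogens, one of them H1. C1-H1 breaks. C1-C5 forms, joining the methane carbon to the central carbon of the isocyanate group. N8-H1 forms, and N8-C5 drops to a single bond. At the saddle point, C1, H1, N8 and C5 form a ring of four atoms. The product is the amide `[CH3:1][C:5](=O)[NH:8]C(N)O`: C5 now bears a methyl group made from C1 and its three remaining hydrogens, and N8 now bears the former H1.

On geometries from B3LYP-D3(BJ)/def2-SVP throughout: electronic energies in the gas phase, with barriers from the separated molecules. The barrier of this step: 71.0 kcal/mol at B3LYP/def2-SVP; 67.8 kcal/mol at B3LYP-D3(BJ)/def2-SVP; the move, -3.2 kcal/mol. For that change the class's median is -4.4 kcal/mol over 76 steps computed alike; eight of ten lie between -6.0 kcal/mol and -3.3 kcal/mol; this step lies over the upper end of that span. What carries over to a next step computed alike is the barrier at B3LYP/def2-SVP plus the class's median, with an allowance of 1.6 kcal/mol, as an estimate of the barrier at B3LYP-D3(BJ)/def2-SVP: eight of ten or more of the counted steps lay inside. If nothing is added, this step's barrier at B3LYP/def2-SVP is 3.2 kcal/mol off the one at B3LYP-D3(BJ)/def2-SVP; adding the median gives 66.6 kcal/mol and leaves 1.2 kcal/mol: within the allowance; the allowance is the longer of the span's two sides from the median, so a step beyond the end nearer the median can still lie within the allowance. The 76 steps counted include this step.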